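Question: what does the step `C=C1C/[C:6]1=[N:1]/[CH:7]=O>>C=C1C[CH:6]1[N:1]=[C:7]=O` do to its named atoms, and where does its barrier stand among the steps of its class?

C7 is a formyl carbon: it carries a doubly bonded oxygen and H7, and it sits on N1, which is doubly bonded to the ring carbon C6. Steps of two public data sets, computed anew, with the same pattern of forming, breaking and order-changing bonds between the same elements make up its class.

The reactant holds a carbocycle of three carbon atoms, a three-membered ring. One member of that ring is a methylene carbon, and another is doubly bonded to a terminal methylene group outside the ring. The remaining member is C6, which is bonded to both of these ring neighbours and to N1 and bears no hydrogen. The two neighbours of N1 are C6 and C7, and the molecule is a formyl imine. H7 is the one hydrogen on the reacting atoms of the reactant.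

In this step H7 leaves C7 and arrives at C6, the two carbons flanking N1. C7-H7 breaks and C6-H7 forms. C7-N1 rises to a double bond, and C6-N1 drops to a single bond. At the saddle point C6, N1, C7 and H7 form a ring of four atoms. The oxygen on C7 stays doubly bonded to it, and the ring bonds at C6 and the outer methylene group are the same on both sides of the arrow. The product carries an isocyanate group, in which C7 bears two double bonds, to N1 and to oxygen, and C6 is now a ring carbon bearing the former H7 and the nitrogen of that group.

Gas phase, electronic energies, barriers from the minimum at the reactant end of the path; the geometries come from B3LYP-D3(BJ)/def2-SVP. +0.1 kcal/mol: by so much this step's barrier moves from B3LYP/def2-SVP, 59.0 kcal/mol, to B3LYP-D3(BJ)/def2-SVP, 59.1 kcal/mol. Eight of ten of the 44 steps of its class computed alike show a move between -0.9 kcal/mol and 0.0 kcal/mol, with a median of -0.2 kcal/mol: this step lies over the upper end of that span. The class's median move, -0.2 kcal/mol, is small: what counts on a next step of this class computed alike is the allowance: the barrier at B3LYP/def2-SVP with the median added came within 0.7 kcal/mol of the barrier at B3LYP-D3(BJ)/def2-SVP in eight of ten or more of these steps. For this step the sum is 58.8 kcal/mol and the barrier at B3LYP-D3(BJ)/def2-SVP 59.1 kcal/mol: 0.3 kcal/mol apart, within the allowance; the allowance is the longer of the span's two sides, so a step beyond the span's nearer end can still lie within the allowance; taken as it is, the barrier at B3LYP/def2-SVP misses that at B3LYP-D3(BJ)/def2-SVP by 0.1 kcal/mol; this step is one of the 44 steps counted.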